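`N#C[CH2:9][C:4](=[CH2:1])[NH2:7]`

C9-C1 has to be made and C9-C4 has to be broken in `N#C[CH2:9][C:4](=[CH2:1])[NH2:7]>>N#C[CH2:9][CH2:1][C-:4]=[NH2+:7]`. In this step, as in every member of its class, a carbon-carbon bond forms, a carbon-carbon bond breaks, a carbon-nitrogen single bond becomes a double bond and a carbon-carbon double bond becomes a single bond; the members are steps that start from one molecule, all from a public data set and recomputed here. Membership goes by the changing bonds and by which of them share an atom, not by what else the molecule bears; the largest member has 10 non-hydrogen atoms. The reactant is an open chain of four carbons with a cyano group at one end and a terminal alkene at the other, and it carries no formal charge. C4 is the inner alkene carbon and bears no hydrogen. It is bonded to three neighbours: N7 of the amino group, the terminal methylene C1 through the double bond, and the methylene C9. C9 bears two hydrogens and the cyano group. This cyanomethyl unit, C9 with its cyano group, stands on C4 on the left of the arrow and on C1 on the right. C4-C1 drops to a single bond, and C4-N7 rises to a double bond. At the saddle point, C9, C1 and C4 form a three-membered ring, and N7 lies outside it. In the product, C1 is a methylene bonded to C9 and C4. C4 now bears two neighbours, C1 and N7, and the formal negative charge, while N7, with its two hydrogens, bears the formal positive charge. One level throughout, B3LYP-D3(BJ)/def2-SVP, gas phase, geometries and harmonic frequencies included; in this class one molecule passes through the saddle point; each barrier is taken from the minimum at the reactant end of the path. No vibration is ever at rest; what all of them keep at absolute zero is the zero-point energy, and its change enters the barrier. The electronic barrier of this step, 80.3 kcal/mol, becomes 78.0 kcal/mol with zero-point energy: the correction amounts to -2.3 kcal/mol. The class is counted over 110 steps: their median correction is -2.0 kcal/mol, and four in five of them fall between -2.6 kcal/mol and -1.6 kcal/mol; the step told here lies inside that range. Taking 2.0 kcal/mol off the electronic barrier of each of these steps gave the one with zero-point energy to within 0.6 kcal/mol in at least four cases in five: the margin to keep. On this step the rule predicts 78.3 kcal/mol, the calculation finds 78.0 kcal/mol, 0.3 kcal/mol away, inside the margin.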